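Which bonds have to be made and broken in `C/[C:8](=[CH:5]\N)[CH2:7][C:9](=O)O>>C[C:8]1([C:9](=O)O)[CH:5](N)[CH2:7]1`? Its class: steps of two public data sets, computed anew, in which bonds between the same elements form, break and change their order in the same pattern.

Two bonds have to form, C7-C5 and C9-C8, and one has to break, C7-C9. C8-C5 drops to a single bond. Every other bond of the molecule stays as drawn.

What does the reactant look like around these atoms? It is an open chain with no ring in it. C9 is the carbon of a carboxylic acid group and is joined to C7, a methylene carbon. C7 is joined to C8. C8 carries a methyl group and is joined by a double bond to C5. C5 carries an amino group and one hydrogen.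

What happens to the acid group? Its carbon C9 changes partner, from C7 to C8, and the group keeps both of its oxygens. C7 keeps its two hydrogens and its link to C8, and takes C5 as its new neighbour. No hydrogen changes place, and neither structure carries a formal charge.

What is new in the product? A three-membered ring of carbon atoms, C5, C7 and C8. C8 now bears the methyl group and the carboxylic acid group, C5 the amino group and its hydrogen, and C7 its two hydrogens alone.

And the saddle point between them? The calculation has the reacting atoms there in a ring of four atoms.

Both barriers are electronic energies in the gas phase, counted from the minimum at the reactant end of the path, on geometries from B3LYP-D3(BJ)/def2-SVP. This step's barrier is 76.4 kcal/mol at B3LYP/def2-SVP and 75.9 kcal/mol at B3LYP-D3(BJ)/def2-SVP: it moves by -0.5 kcal/mol. Among the 256 steps of its class computed alike the median move is -0.5 kcal/mol; between -1.8 kcal/mol and +0.2 kcal/mol lie eight of ten: this step lies inside that span. A small median move, -0.5 kcal/mol: what counts on a next step of this class computed alike is the allowance, 1.3 kcal/mol around the barrier at B3LYP/def2-SVP with the median added: it held in eight of ten or more of these steps. On this step itself 76.4 kcal/mol with the median added gives 75.9 kcal/mol, 0.0 kcal/mol from the 75.9 kcal/mol at B3LYP-D3(BJ)/def2-SVP: within that allowance; with nothing added the two barriers lie 0.5 kcal/mol apart; this step is itself among the 256 steps counted.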